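Let us start at the board with what the forecaster could see, and what it could not. It had the structures, the bonds that change, the level and the medium, and it had no number from the calculation. We put the same drawing up: `C1COC(C[C:4](CC2OCCO2)=[O+:1][O-:9])O1>>C1COC(C[C:4]2(CC3OCCO3)[O:9][O:1]2)O1`.

The step drawn here, read from left to right, is a closure of a carbonyl oxide to a dioxirane.

We read the left side first. Two methylene arms stand on C4. Each arm ends in a five-membered ring with two oxygens. O1 is double-bonded to C4 and carries the formal positive charge, and O9, bonded to O1, carries the formal negative one. On the right, C4-O9 forms and C4-O1 drops to a single bond. The product has a three-membered ring of one carbon and two oxygens.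

Now we follow the forecaster's reasoning. The forecaster reasoned that the costly part would be the reorganization of the electrons. It pictured the open framework bending until O9 could reach C4. The forecaster judged that the two arms would neither stabilize the carbonyl oxide strongly nor speed the closure much. The ring oxygens of the arms were thought to be too remote to engage O9. So the forecaster expected a barrier close to that of a plain dialkyl carbonyl oxide. At the transition state, C4-O9 should be well short of its separation in the reactant and still longer than the final ring bond. The forecaster concluded that the transition state would be central, roughly midway along the path.

We turn to the calculation, and we begin with the height of the climb. First a convention: barriers are counted from the minimum at the reactant end of the path; unless something else is named they are given in electronic energy, in the gas phase, at ωB97M-V/def2-TZVP//B3LYP-D3(BJ)/def2-SVP. The climb comes out as a 21.1 kcal/mol barrier in electronic energy above the minimum at the reactant end of the path at ωB97M-V/def2-TZVP//B3LYP-D3(BJ)/def2-SVP in the gas phase. The blind forecast of 20.0 kcal/mol for the barrier in electronic energy above the minimum at the reactant end of the path at ωB97M-V/def2-TZVP//B3LYP-D3(BJ)/def2-SVP in the gas phase was 1.1 kcal/mol too low, which counts as a hit.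

The step as drawn comes with a -24.1 kcal/mol reaction energy in electronic energy between the minima at the two ends of the path at ωB97M-V/def2-TZVP//B3LYP-D3(BJ)/def2-SVP in the gas phase.

Next we take the new bond on the board. The ring in the product has a C4-O9 distance of 1.40 Å at the product end of the path. The optimised saddle point has a C4-O9 distance of 2.02 Å at the transition state. The forecast of 1.92 Å for C4-O9 was 0.10 Å too short, which counts as a hit.

Now for the electrons: bond orders are Wiberg bond orders in the IAO basis and charges are IAO charges, at B3LYP-D3(BJ)/def2-SVP. For the two bonds at C4, the calculation gives a C4-O9 bond order of 0.36 at the transition state and a C4-O1 bond order of 1.33. For C4 we have 0.30 e on C4 at the reactant end of the path, then 0.42 e on C4 at the transition state. For O9 we have -0.47 e on O9 at the reactant end of the path, then -0.44 e on O9 at the transition state.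

How far has the new bond come? C4-O9 stands at 10% of its change in bond order. Along the path the bonds change in one stage. The blind forecast that the transition state would be central does not hold: the saddle point is early.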